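At the reactant end of the path, before any bond has started to change, there are still two separate molecules. The step as drawn takes them to one: `C[c:2]1[n:7][n:9][cH:11][n:10][n:6]1.NC(=O)[CH:4]=[CH2:3]>>C[C@@:2]12[N:7]=[N:9][C@@H:11]([N:10]=[N:6]1)[CH2:3][C@H:4]2C(N)=O`. The step drawn here, read from left to right, is a Diels-Alder reaction of an azine with an alkene.

What is the azine? It is `C[c:2]1[n:7][n:9][cH:11][n:10][n:6]1`, a six-membered ring of four nitrogens and two carbons, read round as C2, N7, N9, C11, N10, N6. The nitrogens stand in two adjacent pairs, N7 with N9 and N6 with N10, and each pair links C2 to C11, so the two ring carbons lie opposite each other. C2 bears a methyl group, and C11 bears a single hydrogen. Each of these two carbons has two ring nitrogens as its neighbours.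

What is the alkene? It is `[CH2:3]=[CH:4]C(N)=O`, acrylamide, with its carbon-carbon double bond between C4 and C3. C3 is the methylene end, with two hydrogens. C4 bears one hydrogen and the amide group, attached through its carbonyl carbon.

Which bonds form? There are two: C2-C4 forms, and C11-C3 forms. The methyl-bearing ring carbon is thus joined to the amide-bearing alkene carbon, and the ring carbon with the hydrogen is joined to the methylene end.

What becomes of the bonds already present? Every link between atoms in the two reactants remains in the product, and only bond orders change. C4-C3 drops to a single bond. Each of the four carbon-nitrogen ring bonds drops to a single bond: C2-N6, C2-N7, N10-C11 and N9-C11. N6-N10 rises to a double bond, and N7-N9 rises to a double bond.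

What stands at the product end? It is `C[C@:2]12[N:7]=[N:9][C@H:11]([CH2:3][C@H:4]1C(N)=O)[N:10]=[N:6]2`, one bicyclic molecule. C2 and C11 are now its bridgeheads, with three bridges between them: N7 and N9, N6 and N10, C4 and C3. C2 keeps the methyl group and C11 keeps its hydrogen. C4 keeps the amide group, and C3 is a ring methylene.

Where on the path between these two ends does the saddle point lie?

Counted from the complex of the two partners, the energies are electronic, at B3LYP-D3(BJ)/def2-SVP in the gas phase; how far a bond has come is measured by the share made of its change in Wiberg bond order from end to end of the path. The step has a barrier of 15.6 kcal/mol and a reaction energy of -14.7 kcal/mol. The saddle point in numbers: C2-C4 2.23 Å (bond order 0.32) and C11-C3 2.05 Å (bond order 0.43).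

The 210 steps of its class, computed alike, have a median of 42% for how far the two forming bonds have come at the saddle point, and eight of ten lie between 39% and 44%; here it is 40% on the mean: this step lies at the lower edge of that span, within a point of its end. Up to a reaction energy of -7.0 kcal/mol, their median, these steps make up the more downhill half, with saddle points at a median of 41%; the other half at 43%: in this class the bonds have come less far at the saddle points of the more downhill steps; this step is of the more downhill half. Over 87 classes computed alike the classes' saddle points lie at a median of 27% in the most downhill third of the classes, by their median reaction energies (-107.9 kcal/mol to -31.5 kcal/mol), of 39% in the middle third and of 51% in the third at the uphill end (-9.5 kcal/mol to +39.7 kcal/mol); this step's class, at -7.0 kcal/mol, stands in the last third; for related steps textbooks know this direction, the more downhill the earlier the saddle point, as the Hammond postulate. Within 3 points of the median of this step's class: there lie eight of ten or more of its steps, and so much a next step of the class has to allow for; less far the more downhill that next step is. At the more reliable ωB97M-V/def2-TZVP the median reaction energy for this step's class would be about -13 kcal/mol in place of -7.0 kcal/mol.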